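Problem as set: for the step `C=C/[CH:7]=[C:9](/[OH:2])[NH2:8]>>C=C[CH:7]([OH:2])[C-:9]=[NH2+:8]`, how high is the barrier above the reactant, and where between the two sides does the transition state stand? The convention for the answer is this. The RGD1 data set reports no path followed from this saddle point at a DFT level; it assigned the saddle point to this reaction with a trained classifier. The saddle point and the energies are the set's: electronic energies at B3LYP-D3/TZVP in the gas phase, each side as the set optimised it. Ours, at B3LYP-D3(BJ)/def2-SVP on the set's geometries, are the bond orders (Wiberg, IAO basis) and the IAO charges.

Solution. Read the structures. In the reactant O2 and N8 both sit on C9, and C9 is double-bonded to C7, which carries the vinyl group. In the product the hydroxyl group sits on C7, and C9 is drawn with a negative charge next to a positively charged N8. So C7-O2 forms and C9-O2 breaks, while C9-C7 drops to a single bond and C9-N8 rises to a double bond. The three reacting atoms C7, C9 and O2 make a three-membered ring at the saddle point.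

Questions to settle: how the oxygen bridges, and what that costs. The forecaster pictured a bridged arrangement with O2 partly bound to both carbons at once. It reasoned that the breaking bond should be stretched past its normal length, and that the forming one should be somewhat longer. On cost, the forecaster argued that the amino and vinyl groups could help but would not compensate for giving up a carbon-oxygen bond and a pi bond in one motion. It expected a product much less stable than the reactant.

For the bridge, the calculation gives 1.95 Å for C7-O2 and 1.93 Å for C9-O2 at the transition state. On the forming bond: the forecast of 2.05 Å for C7-O2 is 0.10 Å longer than the calculated value and counts as a hit. On the breaking bond: the forecast of 1.85 Å for C9-O2 is 0.08 Å shorter than the calculated value and counts as a hit. The bond orders there are a bond order of 0.45 for C7-O2 and a bond order of 0.46 for C9-O2. On the position: the two forming and breaking bonds have made 51% of their change in bond order on average, and this is a central transition state.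

For the cost, the calculation gives a barrier above the reactant that comes to 86.6 kcal/mol. On that number: the blind forecast of 65.0 kcal/mol for the barrier lies 21.6 kcal/mol under the calculated value. The two sides differ by a reaction energy that comes to 41.7 kcal/mol. For the way back the calculation gives a 44.9 kcal/mol reverse barrier above the product.

Answer: a barrier of 86.6 kcal/mol above the reactant at B3LYP-D3/TZVP; a central transition state.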